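How far along its path does the saddle point of this step lie, and where does that stand among steps of its class?

Good question, and the place to begin is the drawing itself, `COC(=O)[C:3]([C:5](C1OCCO1)=[CH2:8])=[N+:2]=[N-:6]>>COC(=O)[C:3]1=[C:5](C2OCCO2)[CH2:8][N:6]=[N:2]1`, with what sits on or next to the reacting atoms. C3 carries the methyl ester group, joined through its carbonyl carbon, and it also carries the diazo unit, with N2 bound to C3 and N6 at the outer end. C5 is the neighbour of C3, and C8 is a plain methylene end with two hydrogens, double-bonded to C5. The remaining substituent on C5 is a ring of five atoms with two oxygens in it, joined to C5 through the carbon that stands between those oxygens.

The step drawn here, read from left to right, is a 1,5-electrocyclisation of a vinyldiazo compound to a 3H-pyrazole.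

Now read the chain atom by atom: N6, N2, C3, C5, C8. That is five atoms in a row, with N6 and C8 as its two outer atoms. Joining those two closes a ring, so the product is a five-membered ring made of exactly these atoms. One new bond forms in the step, C8-N6. None of the drawn bonds breaks. The other changes are changes of order: C5-C3 rises to a double bond, and C8-C5 and C3-N2 each drop to a single bond. N2-N6 is drawn double on both sides of the arrow. The formal charges differ as well: the reactant has a positive charge on N2 and a negative charge on N6, and the product is drawn with no formal charges at all.

The groups stay on their atoms. In the product, `COC(=O)[C:3]1=[C:5](C2OCCO2)[CH2:8][N:6]=[N:2]1`, the ester group sits on C3, which is now bound to N2 in the ring and double-bonded to C5. The oxygen ring sits on C5, right beside it. C8 is now the ring methylene, bound to C5 and N6 and still carrying its two hydrogens. Both carbons of the new double bond therefore bear a substituent. The new bond joins a carbon bearing two hydrogens to a terminal nitrogen bearing no substituent.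

So where on the path from the reactant to this product does the saddle point stand, and how far has C8-N6 come there?

Counted from the minimum at the reactant end of the path, the energies are electronic, at B3LYP-D3(BJ)/def2-SVP in the gas phase; how far a bond has come is measured by the share made of its change in Wiberg bond order from end to end of the path. 29.0 kcal/mol is the barrier, -2.4 kcal/mol the reaction energy. At the saddle point C8-N6 measures 2.12 Å (bond order 0.47). The forming bond has come 43% of its way at the saddle point; the 58 steps of its class computed alike show a median of 41%, eight of ten between 38% and 43%: this step lies at the upper edge of that span. These steps split at their median reaction energy, -2.4 kcal/mol: the half with the lower reaction energies has its saddle points at a median of 40%, the other half at 42%: in this class the bonds have come less far at the saddle points of the steps with the lower reaction energies; this step is of the half with the lower reaction energies. Three classes computed alike, in the order of their median reaction energies, each with that median and with the median of how far the bonds have come at its saddle points: a 1,3-dipolar cycloaddition of a nitrile oxide to an alkyne, 118 steps: -76.2 kcal/mol, 18%; a retro-Diels-Alder loss of an alkene from a bicyclooctadiene to an arene, 43 steps: -10.3 kcal/mol, 50%; this step's class, 58 steps: -2.4 kcal/mol, 41%. At the more reliable ωB97M-V/def2-TZVP the median reaction energy for this step's class would be about -9 kcal/mol in place of -2.4 kcal/mol.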